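A silyl group sits on a methylene carbon next to a carbon-carbon double bond, and a difluoromethyl group sits on the other end of that double bond: `FC(F)/[CH:9]=[CH:5]\[CH2:8][SiH3:7]>>FC(F)[C@H:9]([CH:5]=[CH2:8])[SiH3:7]`. As drawn, from left to right, this step is a 1,3-silyl shift of an allylsilane. The reactant is an open chain of four carbons with silicon at one end and two fluorine atoms on the carbon at the other. The allyl frame runs over C9, C5 and C8. C8 is a methylene carbon bonded to Si7 and C5. C5 carries one hydrogen and no substituent. C9 carries one hydrogen and the difluoromethyl group, whose carbon holds the two fluorine atoms and one hydrogen. Si7 bears three hydrogens, and C8 is its one carbon neighbour. The double bond is drawn with the difluoromethyl group and C8 cis across C9 and C5, and the reactant holds no stereocentre. Reactant and product are isomers, with the same atoms on both sides. Four bonds change, all among C9, C5, C8 and Si7. The Si7-C9 bond forms and the Si7-C8 bond breaks, so the silyl group ends up on the opposite end of the allyl frame. C8-C5 rises to a double bond, and C5-C9 drops to a single bond. The product has a new vinyl group made of C5 and C8. C9 is now a saturated stereocentre, drawn as a single enantiomer, bearing the silyl, difluoromethyl and vinyl groups and one hydrogen. C8 ends as the methylene terminus of the vinyl group, with its two hydrogens. The geometries come from B3LYP-D3(BJ)/def2-SVP; the barriers, electronic energies in the gas phase, count from the reactant at its lowest located minimum. This step's barrier reads 49.7 kcal/mol at B3LYP-D3(BJ)/def2-SVP and 48.0 kcal/mol at ωB97M-V/def2-TZVP, a move by -1.7 kcal/mol. Eight of ten of the 138 steps of its class computed alike show a move between -2.7 kcal/mol and 0.0 kcal/mol, with a median of -1.5 kcal/mol: this step lies inside that span. In eight of ten or more of these steps the class's median, added to the barrier at B3LYP-D3(BJ)/def2-SVP, gave the barrier at ωB97M-V/def2-TZVP to within 1.5 kcal/mol: on a next step of the class computed alike allow for that much. For this step the sum is 48.2 kcal/mol and the barrier at ωB97M-V/def2-TZVP 48.0 kcal/mol: 0.2 kcal/mol apart, within the allowance; without the median added the miss is 1.7 kcal/mol; this step is itself among the 138 steps counted.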